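`O=c1o[cH:4][cH:1][cH:3][cH:9]1.CCOC(=O)/[CH:6]=[CH:5]/C>>CCOC(=O)[C@@H:6]1[C@H:9]2C(=O)O[C@H:4]([CH:1]=[CH:3]2)[C@H:5]1C`

`O=c1o[cH:4][cH:1][cH:3][cH:9]1.C/[CH:6]=[CH:5]/C>>C[C@@H:6]1[C@H:9]2C(=O)O[C@H:4]([CH:1]=[CH:3]2)[C@H:5]1C`

As drawn, from left to right, either reaction is a Diels-Alder reaction of a 2-pyrone with an alkene.

Both reactions start from the same pyrone, an unsaturated cyclic lactone whose ring oxygen stands next to the carbonyl carbon. Its diene runs C9, C3, C1, C4: C9 is attached to the lactone carbonyl carbon, and C4 to the ring oxygen. The partner in each case is an alkene with the double bond C6-C5 and a methyl group on C5. The bond changes are the same in the ethoxycarbonyl member and the methyl member. C9-C6 forms and C4-C5 forms, and no bond breaks outright. C9-C3 drops to a single bond, C1-C4 drops to a single bond, and C6-C5 drops to a single bond, while C3-C1 rises to a double bond. The one group that differs sits on C6, an atom of the new bond C9-C6: the ethoxycarbonyl member has an ethyl ester there, joined to C6 through its carbonyl carbon, and the methyl member has a methyl group. Each product is a bridged bicyclic lactone with C9 and C4 as bridgeheads. Three links join them: the lactone unit of carbonyl carbon and ring oxygen, C3-C1, and C6-C5. The ethoxycarbonyl member's product carries the ester group on C6 and a methyl group on C5; the methyl member's product carries methyl groups on both.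

Each structure is optimised at B3LYP-D3(BJ)/def2-SVP, and the harmonic frequencies are computed on it at the same level; either member's barrier starts from the separated molecules; the numbers compared are barriers at B3LYP-D3(BJ)/def2-SVP in the gas phase; no lower barrier is named where the two lie within 1.0 kcal/mol; for the free energies every molecule counts as an ideal gas at 1 atm and 298.15 K; two freely moving molecules have become one body at the saddle point, which trades translation and rotation for vibration, and the free energy counts this trade where the electronic energy does not. The barriers in electronic energy are 13.9 kcal/mol for the ethoxycarbonyl member and 17.9 kcal/mol for the methyl member: the two lie 4.0 kcal/mol apart, and the ethoxycarbonyl member has the lower barrier. The ethoxycarbonyl member comes to a barrier of 29.3 kcal/mol in free energy, the methyl member to one of 32.6 kcal/mol; between the two lies a gap of 3.3 kcal/mol, the ethoxycarbonyl member being the lower. With the change of the kind of energy the ethoxycarbonyl member's barrier moves by +15.4 kcal/mol and the methyl member's by +14.7 kcal/mol: the gap (the methyl member's barrier less the ethoxycarbonyl member's) goes from +4.0 kcal/mol to +3.3 kcal/mol and so moves by 0.7 kcal/mol. Among 178 counted pairs that 125 reactions of the class form, the median size of a barrier's move is 15.0 kcal/mol, that of a gap's move 0.4 kcal/mol; 0.7 kcal/mol or less is the move of eight gaps in ten; 128 of the pairs have a gap that is called in electronic energy: in free energy the order is kept in 116 of these, turned round in 1 and too close to call in 11; this pair is one of those counted. When a further pair of the class is taken up, what the gap is in electronic energy serves as the estimate in free energy, and eight of ten stay within 0.7 kcal/mol of that; against a gap's 0.4 kcal/mol, a barrier's own median move is 15.0 kcal/mol: twice as much or more; how true the harmonic treatment is lies outside these numbers. Here the gap moves by 0.7 kcal/mol, which is within the allowance of 0.7 kcal/mol; and the order stands: the lower barrier is the ethoxycarbonyl member's in electronic energy and in free energy.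

How often such an estimate holds was counted on some computed cases of the class; for further cases it may hold less often.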